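`[CH:8]#[N+:4][CH2-:3].COc1ccccc1C[C:5]#[CH:7]`

Notes on this step, for later use. Two bonds have to be made: C8-C7 and C3-C5. No bond is drawn as breaking. C7-C5 is a triple bond on the left of the drawing and a double bond on the right.

The step as drawn, with the reacting atoms labelled: `[CH:8]#[N+:4][CH2-:3].COc1ccccc1C[C:5]#[CH:7]>>COc1ccccc1C[C:5]1=[CH:7][CH:8]=[N:4][CH2:3]1`.

As drawn, from left to right, this step is a 1,3-dipolar cycloaddition of a nitrile ylide to an alkyne.

Left partner: `[CH:8]#[N+:4][CH2-:3]`. It has three heavy atoms in a row. C8 carries one hydrogen and is joined to N4 by a triple bond, N4 carries the formal plus charge and has a single bond to C3, and C3 is a methylene end with the formal minus charge.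

Right partner: `COc1ccccc1C[C:5]#[CH:7]`. C7 is the terminal alkyne carbon with its one hydrogen. C5 is the inner alkyne carbon and bears the methylene that links it to the benzene ring, and that ring has a methoxy group on the carbon next to the point of attachment. Nothing in the ring or on the methoxy group carries a label.

Product: `COc1ccccc1C[C:5]1=[CH:7][CH:8]=[N:4][CH2:3]1`. The product holds a five-membered ring. Going round it, the atoms are C5, C7, C8, N4, C3 and back to C5. In the ring, C5 and C7 share a double bond, C8 and N4 share a double bond, and N4 and C3 share a single bond. The drawn product has no formal charges. So each end of the three-atom row of the left partner is bonded to one alkyne carbon: C8 to C7, C3 to C5.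

What follows is electronic energy at B3LYP-D3(BJ)/def2-SVP in the gas phase, with each barrier counted from the complex of the two partners, wherever nothing else is named. By bond order is meant the Wiberg bond order in the IAO basis, by charge the IAO charge.

The pairs to watch along the path are C8 with C7 and C3 with C5: the point at 2% of the stretch of the path in which the bonds change has an electronic energy at B3LYP-D3(BJ)/def2-SVP in the gas phase of 7.4 kcal/mol above the complex of the two partners, with 2.70 Å for C8-C7 (bond order 0.07), 2.75 Å for C3-C5 (0.05).

Where does the transition state lie? The transition state comes at 26% of the stretch of the path in which the bonds change.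

What do C8-C7 and C3-C5 look like there? The point at 26% of the stretch of the path in which the bonds change has an electronic energy at B3LYP-D3(BJ)/def2-SVP in the gas phase of 12.1 kcal/mol above the complex of the two partners, with 2.43 Å for C8-C7 (bond order 0.23), 2.47 Å for C3-C5 (0.21).

How high is the barrier? The calculation finds a barrier of 12.1 kcal/mol at B3LYP-D3(BJ)/def2-SVP in the gas phase, in electronic energy, above the complex of the two partners. Beside it stands a barrier of 13.6 kcal/mol at ωB97M-V/def2-TZVP//B3LYP-D3(BJ)/def2-SVP in the gas phase, in electronic energy, above the complex of the two partners.

How far have C8-C7 and C3-C5 come in bond order at the transition state? The two forming bonds have made 21% of their change in bond order at the transition state, on average: by that measure (under 40% early, over 60% late) it is early; where it lies on the way, in per cent of the stretch, is another measure.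

Which of C3-C5 and C8-C7 has come further there? At the transition state, C3-C5 and C8-C7 are about equally far along.

And along the whole path, do C8-C7 and C3-C5 change together or one after the other? Along the path C3-C5 and C8-C7 change together. C8-C7 reaches half of its change at 50% of the stretch of the path in which the bonds change, and C3-C5 reaches half of its change at 47% of that stretch. Along the path the bonds change in one stage.

Now C8-C7 and C3-C5 once more: the point at 100% of the stretch of the path in which the bonds change has an electronic energy at B3LYP-D3(BJ)/def2-SVP in the gas phase of 78.8 kcal/mol below the complex of the two partners, with 1.58 Å for C8-C7 (bond order 1.05), 1.61 Å for C3-C5 (0.97).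

At 100% of that stretch the path is not yet at its end: the energy there lies 10.0 kcal/mol above the minimum at the product end of the path. The step comes out with a -88.8 kcal/mol reaction energy at B3LYP-D3(BJ)/def2-SVP in the gas phase, in electronic energy, between the minima at the two ends of the path.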